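Two bonds have to be made in `C=CC[N+:1](=[CH2:4])[O-:7].Fc1ccc([C:5]#[CH:2])cc1>>C=CC[N:1]1[CH2:4][CH:2]=[C:5](c2ccc(F)cc2)[O:7]1`: C4-C2 and O7-C5. We look at the left side of the board. C4 is the methylene end of `C=CC[N+:1](=[CH2:4])[O-:7]`, double-bonded to N1, and N1 also holds O7 and the allyl group. N1 carries a formal positive charge, O7 a formal negative one. In `[CH:2]#[C:5]c1ccc(F)cc1` the triple bond joins C2, which holds its hydrogen, to C5, which holds the fluorophenyl ring. Now the right side. C4 is bonded to C2 and O7 to C5, so N1, C4, C2, C5 and O7 stand in one ring, and both formal charges are gone. C4-N1 drops to a single bond. C2-C5 is drawn triple on the left and double on the right.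

The step drawn here, read from left to right, is a 1,3-dipolar cycloaddition of a nitrone to an alkyne.

Between the two sides we have a saddle point, and there the reacting atoms form a ring of five atoms. The saddle point and the minima on both sides come from optimisation at B3LYP-D3(BJ)/def2-SVP, and every other level on our board is a single point on those geometries. How high is the barrier on these structures? How far does that number differ from level to level, with the geometries held as they are? And what of the reaction energy? The level is B3LYP-D3(BJ)/def2-SVP in the gas phase, the energies are given in electronic energy and a barrier is counted from the separated molecules, unless something else is named.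

We write down the shifts before the barriers themselves, one level at a time. The row begins with a level on another basis set. Set against B3LYP-D3(BJ)/def2-SVP, B3LYP/6-31G(d)//B3LYP-D3(BJ)/def2-SVP raises the barrier, counted from the separated molecules, by 7.9 kcal/mol (this shift includes the effect of dropping the dispersion correction); both barriers are in electronic energy in the gas phase. The second entry keeps the functional of the geometry and changes the basis set. Set against B3LYP-D3(BJ)/def2-SVP, B3LYP-D3(BJ)/def2-TZVP//B3LYP-D3(BJ)/def2-SVP raises the barrier, counted from the separated molecules, by 4.6 kcal/mol; both barriers are in electronic energy in the gas phase. The third entry keeps the basis set of the geometry and changes the functional. Set against B3LYP-D3(BJ)/def2-SVP, ωB97X-D/def2-SVP//B3LYP-D3(BJ)/def2-SVP raises the barrier, counted from the separated molecules, by 3.0 kcal/mol; both barriers are in electronic energy in the gas phase. The fourth entry keeps that new functional and takes the basis set of the second entry. Set against B3LYP-D3(BJ)/def2-SVP, ωB97X-D/def2-TZVP//B3LYP-D3(BJ)/def2-SVP raises the barrier, counted from the separated molecules, by 7.5 kcal/mol; both barriers are in electronic energy in the gas phase.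

Now the barriers themselves, in the same order, beginning from the geometry's own level. In the calculation, that level gives the saddle point a barrier that comes to 7.1 kcal/mol in electronic energy above the separated molecules at B3LYP-D3(BJ)/def2-SVP in the gas phase. For the first entry of the row, the saddle point carries a barrier that comes to 15.0 kcal/mol in electronic energy above the separated molecules at B3LYP/6-31G(d)//B3LYP-D3(BJ)/def2-SVP in the gas phase. The second entry shows a barrier that comes to 11.7 kcal/mol in electronic energy above the separated molecules at B3LYP-D3(BJ)/def2-TZVP//B3LYP-D3(BJ)/def2-SVP in the gas phase. The third entry has a barrier that comes to 10.1 kcal/mol in electronic energy above the separated molecules at ωB97X-D/def2-SVP//B3LYP-D3(BJ)/def2-SVP in the gas phase. The fourth entry closes the row with a barrier that comes to 14.6 kcal/mol in electronic energy above the separated molecules at ωB97X-D/def2-TZVP//B3LYP-D3(BJ)/def2-SVP in the gas phase.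

Now the product side, `C=CCN1CC=C(c2ccc(F)cc2)O1` set beside the two separate reactants. The geometry's own level has a reaction energy of -52.4 kcal/mol in electronic energy between the separate, relaxed molecules of the two sides at B3LYP-D3(BJ)/def2-SVP in the gas phase. The first entry of the row shows a reaction energy of -47.2 kcal/mol in electronic energy between the separate, relaxed molecules of the two sides at B3LYP/6-31G(d)//B3LYP-D3(BJ)/def2-SVP in the gas phase. On the second entry we write a reaction energy of -44.4 kcal/mol in electronic energy between the separate, relaxed molecules of the two sides at B3LYP-D3(BJ)/def2-TZVP//B3LYP-D3(BJ)/def2-SVP in the gas phase. The third entry carries a reaction energy of -57.6 kcal/mol in electronic energy between the separate, relaxed molecules of the two sides at ωB97X-D/def2-SVP//B3LYP-D3(BJ)/def2-SVP in the gas phase. The fourth entry has a reaction energy of -50.3 kcal/mol in electronic energy between the separate, relaxed molecules of the two sides at ωB97X-D/def2-TZVP//B3LYP-D3(BJ)/def2-SVP in the gas phase.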